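`[C-:4]#[O+:9].C[N:8](N)[C:5](=O)O`

The bonds to be made and broken at C4, C5 and N8 stand in the reaction as drawn: `[C-:4]#[O+:9].C[N:8](N)[C:5](=O)O>>C[N:8](N)[C:4](=[O:9])[C:5](=O)O`. A carbon-carbon bond forms, a carbon-nitrogen bond forms, a carbon-nitrogen bond breaks and a carbon-oxygen triple bond becomes a double bond: this pattern the step shares with the other members of its class, steps that start from two molecules, all from a public data set, all recomputed at one level. For the class it counts which bonds change and which of them share an atom, nothing else in the molecules; no member has more than 10 non-hydrogen atoms.

Two molecules enter the step. One is carbon monoxide: C4 is joined to O9 by a triple bond, with a formal negative charge on C4 and a formal positive charge on O9. The other molecule has six non-hydrogen atoms. Its carbon C5 bears a doubly bonded oxygen, a hydroxyl group and N8, and N8 bears a methyl group and an amino group, so two nitrogens stand side by side in it. N8-C5 is the bond of this molecule that breaks. Both of its atoms bond to C4: C5-C4 forms, and N8-C4 forms, in the same step. C4-O9 drops to a double bond. What is new in the product is a link between two carbonyl carbons, C4 and C5, with O9 as the carbonyl oxygen on C4 and N8 as the amide nitrogen on that same carbon. The product as drawn carries no formal charge on any atom.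

The two barriers told here count from the separated molecules; in this class two molecules meet at the saddle point; all at B3LYP-D3(BJ)/def2-SVP, geometries and harmonic frequencies too, as ideal gases at 298.15 K and 1 atm each. To reach a free energy of activation the electronic barrier is corrected for zero-point energy, for thermal enthalpy and, through minus the temperature times its change, for entropy. The electronic barrier of this step, 55.8 kcal/mol, becomes 66.1 kcal/mol in free energy: the correction amounts to +10.3 kcal/mol. +11.3 kcal/mol is the entropy term by itself: where two molecules moved and turned freely, one unit does so at the saddle point, and the rest has become vibration. 66 of this class's steps give a median correction of +10.5 kcal/mol; their middle four fifths span +9.5 kcal/mol to +11.4 kcal/mol; the step told here lies inside that range. The rule to carry over: electronic barrier plus 10.5 kcal/mol gives the barrier in free energy, within 1.0 kcal/mol for at least four in five counted steps. This step's own sum, 66.3 kcal/mol, misses the computed 66.1 kcal/mol by 0.2 kcal/mol: inside the margin. B3LYP-D3(BJ)/def2-SVP puts this step's electronic barrier too low: on the same geometries ωB97M-V/def2-TZVP gives 63.6 kcal/mol.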